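`CC(=O)N(C)[C:8]1=[CH:9][CH:1]=[CH:3][C:5](C)(C)[S:6]1`

Let us stand at the board and read what is drawn. The reactant is a ring of six atoms. C5 carries two methyl groups and is bonded to S6. S6 is bonded in turn to C8, and C8 carries a nitrogen that bears a methyl group and an acetyl group. C8 is doubly bonded to C9, C1 is doubly bonded to C3, and C3 is bonded to C5. Here is the step as we write it: `CC(=O)N(C)[C:8]1=[CH:9][CH:1]=[CH:3][C:5](C)(C)[S:6]1>>CC(=O)N(C)[C:8](/[CH:9]=[CH:1]\[CH:3]=[C:5](C)C)=[S:6]`. The step drawn here, read from left to right, is a six-electron ring opening of a 2H-thiopyran, in which the bond from sulfur to the saturated ring carbon breaks, to an open-chain thiocarbonyl compound with a cis middle double bond. As drawn, S6-C5 breaks. S6-C8 rises to a double bond, C9-C8 drops to a single bond, C1-C9 rises to a double bond, C3-C1 drops to a single bond, and C5-C3 rises to a double bond.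

What should we make of this from the structures alone? The forecaster reasoned that the path should run in one stage, because no atoms would be transferred. It expected a single transition state, reached by one continuous stretching of S6-C5. The forecaster thought that the bond from sulfur to the tertiary C5 should be weak. It reasoned that the amino group on C8 would push density toward sulfur and weaken that bond further. The forecaster judged that these groups should lower the barrier relative to an unsubstituted ring. The forecaster argued that a carbon-sulfur double bond should be a weak one to gain, so that the opening should be uphill in electronic energy. It reasoned that an uphill opening should place the transition state toward the product side, which would make it late. It guessed a height for the barrier from these effects.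

Now we turn to the calculation, and we fix our terms: unless something else is named, barriers are counted from the minimum at the reactant end of the path and given in electronic energy, in the gas phase, at B3LYP-D3(BJ)/def2-SVP. By bond order is meant the Wiberg bond order in the IAO basis, by charge the IAO charge. The bond to watch is S6-C5. Once 6% of the stretch of the path in which the bonds change lies behind, the electronic energy at B3LYP-D3(BJ)/def2-SVP in the gas phase has come to 9.0 kcal/mol above the minimum at the reactant end of the path; S6-C5 measures 2.03 Å (bond order 0.87).

Where does the transition state lie? 62% of the stretch of the path in which the bonds change lies before the transition state. The blind forecast that the transition state would be late holds: judged by how far the bond change has come at the transition state, 65% (under 40% early, over 60% late), the transition state is late; the per cent of the stretch says where it lies on the way, which is another measure.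

How high is the climb to that saddle point? The calculation gives a barrier of 30.8 kcal/mol above the minimum at the reactant end of the path, in electronic energy at ωB97M-V/def2-TZVP//B3LYP-D3(BJ)/def2-SVP in the gas phase, and beside it stands a barrier of 22.5 kcal/mol above the minimum at the reactant end of the path, in electronic energy at B3LYP-D3(BJ)/def2-SVP in the gas phase. The blind forecast of 27.0 kcal/mol for the barrier in electronic energy above the minimum at the reactant end of the path at B3LYP-D3(BJ)/def2-SVP in the gas phase proved 4.5 kcal/mol too high.

We look again at S6-C5. Once 99% of the stretch of the path in which the bonds change lies behind, the electronic energy at B3LYP-D3(BJ)/def2-SVP in the gas phase has come to 18.9 kcal/mol above the minimum at the reactant end of the path; S6-C5 measures 2.84 Å (bond order 0.07). At 99% of that stretch the path is not yet at its end: the energy there lies 10.2 kcal/mol above the minimum at the product end of the path. The calculation finds a reaction energy that comes to 8.7 kcal/mol between the minima at the two ends of the path, in electronic energy at B3LYP-D3(BJ)/def2-SVP in the gas phase.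

What shape has the whole path? The blind forecast that the path would run in one stage holds: the path has a single stage.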